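Drawn with labels on the reacting atoms, the step is `O=[C:9]1[C@H:6]2C[C@H](c3cccs3)[C@H:2]([CH:5]=[CH:7]2)[O:8]1>>O=[C:9]=[O:8].c1csc([C@H]2C[CH:6]=[CH:7][CH:5]=[CH:2]2)c1`. In the bicyclic lactone, C9 is the carbonyl carbon, bonded to O8 and to C6, and O8 is bonded to C2. C2 is joined to C5, C6 is joined to C7, and C5-C7 is drawn double. The thiophene ring stands on the carbon next to C2, and a methylene group links that carbon to C6. As drawn, from left to right, this step is a retro-Diels-Alder loss of carbon dioxide from the bicyclic adduct of a 2-pyrone and an alkene. Two bonds break, C2-O8 and C6-C9. On the product side, C6-C7 and C5-C2 rise to double bonds, C7-C5 drops to a single bond, and O8-C9 rises to a double bond in carbon dioxide.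

The forecaster pictured a single transition state with no intermediate. It reasoned that opening the rigid bicyclic frame would release energy. It expected the carbonyl group to carry part of the stabilisation of the coming carbon dioxide. Two strong sigma bonds would still have to give way before the new pi bonds paid anything back. For the overall energy, the forecaster reasoned that the stability of carbon dioxide and the opening of the frame would outweigh the exchange of two sigma bonds for two pi bonds in a conjugated diene. It expected a downhill step in electronic energy.

Here the level is ωB97M-V/def2-TZVP//B3LYP-D3(BJ)/def2-SVP in the gas phase, energies are told in electronic energy and a barrier is measured from the reactant at its lowest located minimum, save where something else is named. The step faces a barrier of 39.0 kcal/mol at ωB97M-V/def2-TZVP//B3LYP-D3(BJ)/def2-SVP in the gas phase, in electronic energy, above the reactant at its lowest located minimum. The blind forecast of 31.0 kcal/mol for the barrier in electronic energy above the reactant at its lowest located minimum at ωB97M-V/def2-TZVP//B3LYP-D3(BJ)/def2-SVP in the gas phase came out 8.0 kcal/mol too low.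

That figure is one of several for the same saddle point. Zero-point energy gives a barrier of 36.4 kcal/mol at ωB97M-V/def2-TZVP//B3LYP-D3(BJ)/def2-SVP in the gas phase, in electronic energy with zero-point energy, above the reactant at its lowest located minimum. The next kind of energy gives a barrier of 36.9 kcal/mol at ωB97M-V/def2-TZVP//B3LYP-D3(BJ)/def2-SVP in the gas phase, in enthalpy, above the reactant at its lowest located minimum. The free energy of activation is the difference in free energy between the transition state and the reactant. The calculation puts it at a barrier of 35.7 kcal/mol at ωB97M-V/def2-TZVP//B3LYP-D3(BJ)/def2-SVP in the gas phase, in free energy (harmonic, 1 atm), above the reactant at its lowest located minimum. Another treatment of the vibrations yields a barrier of 35.9 kcal/mol at ωB97M-V/def2-TZVP//B3LYP-D3(BJ)/def2-SVP in the gas phase, in free energy (low modes after Grimme, 1 atm), above the reactant at its lowest located minimum. The other standard state gives a barrier of 35.7 kcal/mol at ωB97M-V/def2-TZVP//B3LYP-D3(BJ)/def2-SVP in the gas phase, in free energy (harmonic, 1 M), above the reactant at its lowest located minimum and a barrier of 35.9 kcal/mol at ωB97M-V/def2-TZVP//B3LYP-D3(BJ)/def2-SVP in the gas phase, in free energy (low modes after Grimme, 1 M), above the reactant at its lowest located minimum.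

The level of theory is the remaining variable here. On the geometries optimised at B3LYP-D3(BJ)/def2-SVP, the saddle point's and those of the minima on both sides, the barrier in electronic energy above the reactant at its lowest located minimum in the gas phase comes to 32.1 kcal/mol at B3LYP-D3(BJ)/def2-SVP, 31.2 kcal/mol at B3LYP-D3(BJ)/6-31G(d), 35.5 kcal/mol at PBE0-D3(BJ)/def2-TZVP and 39.0 kcal/mol at ωB97M-V/def2-TZVP. Going from B3LYP-D3(BJ)/def2-SVP to B3LYP-D3(BJ)/6-31G(d)//B3LYP-D3(BJ)/def2-SVP, in electronic energy in the gas phase, moves the barrier, counted from the reactant at its lowest located minimum, by 0.9 kcal/mol: the two values count as about the same. Going from B3LYP-D3(BJ)/def2-SVP to PBE0-D3(BJ)/def2-TZVP//B3LYP-D3(BJ)/def2-SVP, in electronic energy in the gas phase, raises the barrier, counted from the reactant at its lowest located minimum, by 3.4 kcal/mol.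

The path ends in the products. The step has a reaction energy of -4.3 kcal/mol at ωB97M-V/def2-TZVP//B3LYP-D3(BJ)/def2-SVP in the gas phase, in electronic energy, between the minima at the two ends of the path. The geometry's own level gives a reaction energy of -7.1 kcal/mol at B3LYP-D3(BJ)/def2-SVP in the gas phase, in electronic energy, between the minima at the two ends of the path. The calculation also finds a reaction energy of -1.2 kcal/mol at ωB97M-V/def2-TZVP//B3LYP-D3(BJ)/def2-SVP in the gas phase, in electronic energy, between the separate, relaxed molecules of the two sides. The blind forecast of -15.0 kcal/mol for the reaction energy in electronic energy between the separate, relaxed molecules of the two sides at ωB97M-V/def2-TZVP//B3LYP-D3(BJ)/def2-SVP in the gas phase came out 13.8 kcal/mol too low.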